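Notes for later. The first reaction as drawn is `[H]/N=[CH:12]\[O:13]O[C:10](C)=[O:8]>>[H]/N=[CH:12]\[O:8][C:10]1(C)O[O:13]1`, and the second reaction as drawn is `C1O[CH2:6][CH2:7][CH2:14][CH:4]=[CH:3]1>>C(O[CH:6]=[CH2:7])[CH2:3][CH:4]=[CH2:14]`.

Start with the first reaction. What goes in is an open chain with no ring anywhere. At one end sits a nitrogen carrying a hydrogen and double-bonded to C12. C12 carries a hydrogen of its own and is bonded to O13. O13 is bonded to a further, unlabelled oxygen, and that oxygen goes on to C10. C10 is a carbonyl carbon: it bears a methyl group and is double-bonded to O8. Read from end to end, the chain is an imine unit on a peroxide link on an acetyl group.

Now the changes. C12-O13 breaks and C12-O8 forms, meaning C12 swaps one oxygen for another. C10-O13 forms, and this closes a ring of three atoms: C10, O13 and the unlabelled oxygen. C10-O8 drops to a single bond. The bond between the two peroxide oxygens is drawn on both sides and is now an edge of the new ring. In the calculation's transition state, the reacting atoms C10, O8, C12 and O13 form a ring of four atoms.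

At the start, C12 reaches C10 through O13 and the unlabelled oxygen. At the end, it reaches C10 through O8, which has gone from carbonyl oxygen to a bridge between two carbons. New at the end is the three-membered ring with two oxygens and one carbon, and C10 now has four single bonds: to the methyl group, to O8, to O13 and to the unlabelled oxygen. The carbonyl group is gone. The imine unit comes through with its double bond to nitrogen in place. The hydrogens sit on the nitrogen, on C12 and on the methyl group, at both ends of the drawing.

The level is ωB97M-V/def2-TZVP on geometries from B3LYP-D3(BJ)/def2-SVP in the gas phase throughout; each barrier is counted from the minimum at the reactant end of the path. A frequency calculation at B3LYP-D3(BJ)/def2-SVP gives the zero-point and thermal terms; the temperature is 298.15 K. For the first reaction, in kcal/mol: 66.7 in electronic energy, 64.3 with zero-point energy, 64.0 as an enthalpy, 65.6 as a free energy (harmonic, 1 atm), 65.0 as a free energy (low modes after Grimme, 1 M).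

The second reaction starts from a ring of seven atoms with an ether oxygen in it. Walking round from that oxygen: C6, C7, C14, C4, C3, then an unlabelled carbon back to the oxygen. C3 and C4 share the one double bond of the ring, and every other ring bond is single. Hydrogens sit on every ring carbon, and H6 is one of those on C6.

What changes here is a longer list. C6-H6 breaks and C3-H6 forms: H6 crosses from C6 to C3. C7-C14 breaks, and the ring opens. C7-C6 rises to a double bond, C4-C14 rises to a double bond, and C3-C4 drops to a single bond. At the transition state, H6, C6, C7, C14, C4 and C3 form a ring of six atoms.

The end of the drawing is an open chain with a double bond at each terminus. On one side of the ether oxygen stands a vinyl group made of C6 and C7. On the other side run the unlabelled carbon, then C3, now carrying the former H6, then C4 and C14. The two bonds from the ether oxygen to carbon are drawn on both sides.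

For the second reaction, in kcal/mol: 68.2 in electronic energy, 63.3 with zero-point energy, 63.3 as an enthalpy, 63.3 as a free energy (harmonic, 1 atm), 63.3 as a free energy (low modes after Grimme, 1 M). Moving the standard state from 1 atm to 1 M leaves both free-energy barriers as they are: in each reaction one species goes in and one saddle point comes out. Apart from the standard state, the last step moves the first reaction's barrier by -0.6 and the second's by 0.0 kcal/mol: the low modes' treatment after Grimme.

Back to the two drawings. One closes a small ring out of an open chain, and the other opens a ring into an open chain. Oxygen stands in both, while nitrogen stands in the first reaction alone. In the first reaction, every bond that changes joins a carbon to an oxygen. In the second reaction, the bonds that change join carbon to carbon and carbon to hydrogen, and the ether oxygen keeps its two bonds throughout.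

Side by side, one or more of the bonds that form or break in the second reaction end at a hydrogen atom, in the first reaction none does; both start from one molecule and end as one; the two are paired because their electronic barriers lie within 5.0 kcal/mol, their heavy atoms within three, they share no molecule and are not of one class. The second reaction's barrier is the higher by 1.5 kcal/mol in electronic energy and the lower by 1.7 kcal/mol in free energy (low modes after Grimme, 1 M): the two have changed places. Step by step, the first reaction's barrier less the second's changes by +2.5 with zero-point energy, by -0.3 on the way to enthalpy, by +1.6 on the way to free energy and by -0.6 kcal/mol in the last step; a plus raises the first reaction's barrier against the second's. No other step moves the gap as far as zero-point energy does; in 74 of every 100 pairs of this kind (a hydrogen at the changing bonds in one reaction alone; both from one molecule to one) chosen as this one is, computed alike, in which one step leads at all, the same step leads; what zero-point energy gives, the last step takes back in part. With zero-point energy the second reaction's barrier changes by -4.9 and the first reaction's by -2.4 kcal/mol: the lower step is the second reaction's.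

In the drawing of the cyclic ether, C6-H6 breaks, and that bond sits on C6, the ring carbon bonded directly to the ether oxygen. As drawn, the first reaction starts with five bonds to hydrogen, the second with ten. Above 2,500 cm-1 the first reaction has five modes in the reactant and five at the saddle point, the second ten and nine; in both the first count equals the number of bonds to hydrogen atoms; C6-H6, the one bond to hydrogen that breaks in the second reaction, stands beside one such mode that is missing at its saddle point; the first reaction has no bond to hydrogen that breaks and keeps every such mode. The first reaction's zero-point step has +0.3 from the modes above 2,500 cm-1 and -2.7 kcal/mol from all other modes together, the second's -3.4 and -1.5 kcal/mol: the part of the modes above 2,500 cm-1 is the lower in the second reaction. The zero-point step is the lower where a hydrogen is among the atoms whose bonds form or break, as in 79 of 100 pairs of this kind; here every pair of the kind is counted, whichever step leads, and only the two zero-point steps are compared. The modes above 2,500 cm-1 are the stretches of the bonds to hydrogen; in the second reaction the hydrogen whose bond breaks has no such stretch at the saddle point, and that stretch's zero-point energy comes off the barrier; of the gap of 3.7 kcal/mol that the modes above 2,500 cm-1 put between the two zero-point steps, all other modes together close 1.2 kcal/mol again.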